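`C[C:1](=O)[NH:4][C:6](C)(C)[O:3]O`

The ring of atoms in which the bonds change, four atoms at the saddle point, is C1, N4, C6 and O3 of this step: `C[C:1](=O)[NH:4][C:6](C)(C)[O:3]O>>C[C:6](C)=[NH:4].C[C:1](=O)[O:3]O`. In this step a carbon-oxygen bond forms, a carbon-nitrogen bond breaks, a carbon-oxygen bond breaks and a carbon-nitrogen single bond becomes a double bond; the steps of its class, steps that start from one molecule, taken from two public data sets and computed anew, all share this pattern of bonds between the same elements. For the class it counts which bonds change and which of them share an atom, nothing else in the molecule; no member has more than 10 non-hydrogen atoms.

The reactant `C[C:1](=O)[NH:4][C:6](C)(C)[O:3]O` is one open-chain molecule, an amide at one end and a hydroperoxide at the other. C1 is the carbonyl carbon of the acetyl group: it carries a methyl group and the carbonyl oxygen, and its remaining bond goes to N4. N4 is the amide nitrogen; it bears one hydrogen and links C1 to C6. C6 bears no hydrogen: two methyl groups sit on it beside N4 and O3. O3 is the inner oxygen of the hydroperoxy group, bonded to C6 and to an outer oxygen that carries the hydrogen. C1 and O3 are linked through N4 and C6 and have no bond of their own in the reactant. In this one step C1-O3 forms, N4-C1 breaks and C6-O3 breaks, and C6-N4 rises to a double bond. Two molecules result: the imine `C[C:6](C)=[NH:4]`, in which N4 bears C6 by a double bond and its hydrogen, and peracetic acid `C[C:1](=O)[O:3]O`, in which the carbonyl carbon C1 bears O3 where it bore N4.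

Both barriers count from the minimum at the reactant end of the path, at B3LYP-D3(BJ)/def2-SVP, with geometries and harmonic frequencies of that level, as an ideal gas at 298.15 K and 1 atm; in this class one molecule passes through the saddle point. Zero-point energy, thermal enthalpy and entropy all change on the way up; the first two changes, and minus the temperature times the third, make the electronic barrier a free energy of activation. In free energy the barrier of this step reads 46.1 kcal/mol, in electronic energy 46.7 kcal/mol: they differ by the correction, -0.6 kcal/mol. -2.9 kcal/mol is the median correction over 134 of the class's steps, and -4.4 kcal/mol to -1.5 kcal/mol holds four in five of them; the step told here lies over that range. With only the electronic barrier of a further step in hand: take off 2.9 kcal/mol, keep 1.5 kcal/mol as margin; at least four of five counted steps lay inside. Here: 43.8 kcal/mol with the median correction, 46.1 kcal/mol by the calculation: 2.3 kcal/mol apart, outside the margin.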